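`[CH2:2](C(=O)N1N=C(NN=C1c1ccccc1)c1ccccc1)[Cl:1].COC(=O)C[S-:6]`

The bonds to name are C2-S6 and C2-Cl1, in the reaction as drawn: `[CH2:2](C(=O)N1N=C(NN=C1c1ccccc1)c1ccccc1)[Cl:1].COC(=O)C[S-:6]>>c1cc(ccc1)C1N(C(=O)[CH2:2][S:6]CC(OC)=O)N=C(NN=1)c1ccccc1.[Cl-:1]`. C2-S6 forms and C2-Cl1 breaks, and no other bond changes. The step is a displacement of chloride from a chloroacetamide by a thiolate.

What stands around the reacting atoms? In the substrate, C2 is a methylene carbon that carries Cl1 and is joined to the amide carbonyl carbon. In the thioglycolate thiolate, S6 bears the formal negative charge and is joined to a methylene carbon next to the methyl ester group.

The amide nitrogen belongs to a six-membered ring of four nitrogens and two carbons, and each ring carbon bears a phenyl group. This ring, both phenyl groups and the ester group stand unchanged in the product. There, S6 bridges C2 and the methylene carbon next to the ester group, and Cl1 appears as chloride.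

Both changing bonds meet at C2, so the geometry question concerns two distances from that one carbon. How long are they at the saddle point? Two lengths frame the answer: the calculation shows C2-Cl1 of length 1.83 Å in the path's first minimum and C2-S6 at 1.82 Å at the path's end. The computed saddle point shows a C2-S6 separation of 2.45 Å and C2-Cl1 at 2.19 Å at the transition state.

How far has each bond changed there? Here, charges and Wiberg bond orders stem from GFN2-xTB. The optimised structure carries a C2-S6 bond order of 0.36 at the transition state, beside a C2-Cl1 bond order of 0.49.

The substrate is neutral as drawn, and the thioglycolate thiolate bears the formal charge. Which partner gives up charge at the saddle point? In the calculation, the thioglycolate thiolate has given up charge at the saddle point, and the substrate has taken up charge at the saddle point.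

One question remains: what is the barrier? OrbMol v2 (a neural network potential) supplied both geometries and energies. For the energy, the measure is gas-phase free energy (298 K, 1 atm, Grimme's treatment of low modes), from the partners' complex, unless noted. The computation yields a barrier of 6.0 kcal/mol. The path began from one starting conformer. The potential imitates ωB97M-V/def2-TZVPD.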